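In the reactant `C[N+:9]([B-:7](F)(F)[CH2:1][C:5](c1ccc(Br)cc1)=[CH2:6])=[CH2:2]`, B7 carries two fluorine atoms and is bonded to N9 and to C1. N9 bears a methyl group and a double bond to the methylene carbon C2. C1 is a methylene group joined to C5, and C5 bears the bromophenyl group and a double bond to the methylene end C6. The whole change is drawn as `C[N+:9]([B-:7](F)(F)[CH2:1][C:5](c1ccc(Br)cc1)=[CH2:6])=[CH2:2]>>C[N:9]([B:7](F)F)[CH2:2][CH2:6][C:5](c1ccc(Br)cc1)=[CH2:1]`.

The step drawn here, read from left to right, is a transfer of the allyl group from boron to the imine carbon within the adduct of an allylborane with an imine, over a ring of six, giving an aminoborane.

Which bonds have to change? Setting the two sides against each other, C6-C2 forms and C1-B7 breaks. In the same step C5-C1 rises to a double bond, C6-C5 drops to a single bond, and N9-C2 drops to a single bond. Boron ends with its two fluorine atoms and N9 as its only neighbours. What stays open is how far each bond has moved at the saddle point, where that point lies between the two ends, and how high it stands.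

What shape do the reacting atoms take? Going round from C1 through B7, N9, C2, C6 and C5 and back to C1 makes a ring of six atoms, and at the saddle point these lie roughly as in the boat form of cyclohexane.

How long are the two reacting bonds there? The optimised structure has 2.09 Å for C6-C2 and 1.84 Å for C1-B7 at the transition state. The two ends of the path frame these distances, with a C1-B7 distance of 1.63 Å at the reactant end of the path and a C6-C2 distance of 1.54 Å at the product end of the path.

How far has each bond come? Charges are IAO charges and bond orders are Wiberg bond orders in the IAO basis, at B3LYP-D3(BJ)/def2-SVP. C6-C2 has covered 47% of the way to its product bond order at the transition state, and C1-B7 has covered 33% of the way to its product bond order. On average the two forming and breaking bonds stand at 40% of their change in bond order.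

And the bonds around the rest of the ring? The same structure has C5-C1 with a bond order of 1.29, C6-C5 with a bond order of 1.38 and N9-C2 with a bond order of 1.40. The link from boron to nitrogen is drawn single on both sides, and the calculation assigns it B7-N9 with a bond order of 0.87.

What happens to the charge on the two carbons that join? The reactant has -0.34 e on C6 at the reactant end of the path and -0.05 e on C2, and the saddle point has -0.33 e on C6 at the transition state and -0.09 e on C2.

What motion carries the structure across? The saddle point has a single imaginary frequency of 417i cm-1. Of the stretching of the two forming and breaking bonds in the imaginary mode, C6-C2 makes up 69%.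

Where does this point lie between reactant and product? The transition state is central, and along the path the bonds change in one stage.

How high is the climb? What follows is electronic energy at ωB97M-V/def2-TZVP on geometries from B3LYP-D3(BJ)/def2-SVP in the gas phase, with each barrier counted from the minimum at the reactant end of the path, wherever nothing else is named. The calculation gives a barrier of 15.4 kcal/mol above the minimum at the reactant end of the path, in electronic energy at ωB97M-V/def2-TZVP//B3LYP-D3(BJ)/def2-SVP in the gas phase.

Where does the step end? The aminoborane `C=C(CCN(C)B(F)F)c1ccc(Br)cc1` is reached with a -25.5 kcal/mol reaction energy between the minima at the two ends of the path, in electronic energy at ωB97M-V/def2-TZVP//B3LYP-D3(BJ)/def2-SVP in the gas phase.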